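Take the structure `O=[C:6]([CH:4]=[N+:7]=[N-:5])[CH2:1]COc1ccccc1` and read what sits on each labelled atom. C6 is a carbonyl carbon: it carries an oxygen by a double bond and has two carbon neighbours, C4 and C1. C4 carries one hydrogen and the diazo group, with N7 as the positively charged central nitrogen and N5 as the negatively charged end. C1 is a methylene carbon. It is bonded to a second methylene group, which carries an ether oxygen, and that oxygen carries a benzene ring of six carbons.

So what happens to these atoms? Look at both sides: `O=[C:6]([CH:4]=[N+:7]=[N-:5])[CH2:1]COc1ccccc1>>[N:5]#[N:7].O=[C:6]=[CH:4][CH2:1]COc1ccccc1`. On the right stand two molecules, `[N:5]#[N:7]` and `O=[C:6]=[CH:4][CH2:1]COc1ccccc1`. Where has the nitrogen gone? N7 and N5 form a molecule of their own, so C4-N7 breaks and N7-N5 becomes a triple bond. And where has the chain gone? C1 sits on C6 on the left and on C4 on the right, so C1-C6 breaks and C1-C4 forms. The chain has moved from one carbon to its neighbour. C6 keeps its oxygen, and C6-C4 rises to a double bond. That leaves C6 with two double bonds and two neighbours, which is the ketene as drawn, while C4 holds its hydrogen and the chain. All of this belongs to one step, with one saddle point between the diazo ketone and the two products. How high is that saddle point?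

Energies are electronic, at B3LYP-D3(BJ)/def2-SVP; the barrier is counted from the minimum at the reactant end of the path; each number in a solvent rests on single points at the gas-phase geometries and is set against the gas phase; 0.5 kcal/mol or less counts as about the same. The calculation gives a barrier of 43.9 kcal/mol in the gas phase. The conductor-like model lowers the barrier by 0.3 kcal/mol in acetonitrile and lowers it by 0.2 kcal/mol in toluene: both count as about the same as in the gas phase. SMD raises the barrier by 0.4 kcal/mol in acetonitrile and raises it by 0.8 kcal/mol in toluene: the first counts as about the same as in the gas phase. The two continuum models part most for toluene: SMD gives a barrier 1.0 kcal/mol higher than the conductor-like model. The charges are IAO charges. The labelled atoms are the methylene carbon C1, the carbonyl carbon C6, the diazo carbon C4 and the nitrogens N7 and N5; at them C1-C4 forms, C1-C6 and C4-N7 break, C6-C4 rises to a double bond and N7-N5 becomes a triple bond. At the transition state the labelled atoms bear 0.34 e less charge, signs aside, than at the reactant end of the path. Of every 100 steps computed alike whose labelled atoms bear over 0.10 e less charge, signs aside, at the transition state, acetonitrile in the conductor-like model lowers the barrier in 31, leaves it about the same in 38 and raises it in 31: this step is one of the 38 with about the same barrier; in SMD acetonitrile leaves this step's barrier about the same. With the geometries unchanged, a better level, ωB97M-V/def2-TZVP, gives this step a gas-phase barrier of 33.8 kcal/mol.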